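`CN(C)C(=O)[C@@H:8]1[CH2:3][CH2:2][C:6]1=O`

What sits at the reacting atoms as drawn? C8 is a ring carbon that bears one hydrogen and the dimethylamide group, attached through the amide carbonyl carbon. C6, its neighbour in the ring, is the ring's carbonyl carbon and bears a doubly bonded oxygen. C3 and C2 are methylene carbons with two hydrogens each and no other substituent.

The whole step is drawn as `CN(C)C(=O)[C@@H:8]1[CH2:3][CH2:2][C:6]1=O>>CN(C)C(=O)[CH:8]=[C:6]=O.[CH2:3]=[CH2:2]`.

The step drawn here, read from left to right, is a [2+2] cycloreversion of a cyclobutanone to a ketene and an alkene.

What is the starting molecule? It is a four-membered ring of carbons, joined in the order C8, C3, C2, C6 and back to C8. C8 is the one stereocentre drawn in it, and its four different neighbours are the hydrogen, the amide carbonyl carbon, C3 and C6. The amide oxygen and the dimethylamino nitrogen stand on the amide carbonyl carbon, and neither carries a label. One molecule is drawn on the left and two on the right, and every atom on the left appears on the right.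

Which bonds break? Two ring bonds break, C8-C3 and C2-C6. These are opposite sides of the ring, and they share no atom.

What is new in the products? The ring is gone. C8-C6 rises to a double bond, so C6 now bears two double bonds, one to C8 and one to its oxygen. C8 bears its hydrogen and the dimethylamide group, and it is a stereocentre no longer. C3-C2 rises to a double bond, and these two methylene carbons stand apart as the alkene, with no substituent on either carbon.

Both barriers count from the reactant at its lowest located minimum, at B3LYP-D3(BJ)/def2-SVP in the gas phase, with geometries and harmonic frequencies of that level; in this class one molecule passes through the saddle point.

Zero-point energy is what a molecule's vibrations keep at absolute zero; a barrier takes in its change from starting point to saddle point.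

This reaction's barrier: 50.8 kcal/mol in electronic energy, 48.7 kcal/mol with zero-point energy; the correction is -2.1 kcal/mol.

44 reactions counted for the class: a median correction of -2.2 kcal/mol, four in five between -2.6 kcal/mol and -2.0 kcal/mol.

For a further reaction of the class: its electronic barrier less 2.2 kcal/mol, margin 0.4 kcal/mol: enough in at least four of five counted reactions.

For this reaction the median correction gives 48.6 kcal/mol, the computed barrier 48.7 kcal/mol: a gap of 0.1 kcal/mol, inside the margin.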